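`FC(F)(F)/[CH:8]=[CH:6]/[CH:3]=[CH2:4].O=C1C=CC(=O)[CH:5]=[C:1]1Cl`

On seeing the two structures the forecaster thought that both molecules would be short of electrons. It reasoned that the quinone ring would be a strong acceptor and that the chlorine would strengthen it. The trifluoromethyl group on the chain was expected to make the other molecule a poor donor. The forecaster concluded that such a pairing would be mismatched and that the barrier would lie above that of a simple hydrocarbon diene adding to a quinone.

How close should the two new contacts come? The forecaster expected them to be distinctly unequal. An unsubstituted methylene end at C4 and an unsubstituted ring carbon at C5 should let C4-C5 approach with little hindrance. The forecaster reasoned that the trifluoromethyl group on C8 and the chlorine on C1 would keep C8-C1 noticeably longer.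

What sort of transition state would that make? The forecaster reasoned that the mismatch would make the step release less energy than a well-matched pair would. It judged that one bond fairly formed and the other only partly so would place the transition state central overall.

What do the drawn structures ask of the atoms? The step drawn here, read from left to right, is a Diels-Alder reaction. Partner A is `[CH2:4]=[CH:3]/[CH:6]=[CH:8]/C(F)(F)F`, which bears C3, C4, C6 and C8, and partner B is `O=C1C=CC(=O)[C:1](Cl)=[CH:5]1`, which bears C1 and C5. C4 is a methylene end, C8 carries the trifluoromethyl group, C5 carries a hydrogen and C1 carries the chlorine. In the product C4 is bonded to C5 and C8 to C1, so two new carbon-carbon bonds form and a six-membered ring closes. C3-C6 rises to a double bond, while C4-C3, C6-C8 and C5-C1 each drop to a single bond. The calculation follows the exo approach, and the path runs in one stage.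

Where do the two new contacts stand at the saddle point? The optimised structure has a single imaginary frequency of 461i cm-1. It also has a C4-C5 distance of 2.07 Å at the transition state. The forecast of 2.15 Å for C4-C5 was 0.08 Å too long, which counts as a hit. The other new contact has a C8-C1 distance of 2.44 Å. The forecast of 2.45 Å for C8-C1 was 0.01 Å too long, which counts as a hit. In the motion across the saddle, C4-C5 makes up 73% of the stretching of the two forming bonds in the imaginary mode, and C8-C1 makes up 27% of the stretching of the two forming bonds in the imaginary mode. The path ends with a C4-C5 distance of 1.53 Å at the product end of the path and a C8-C1 distance of 1.55 Å.

How far has the bonding come at that point? The bond orders are of Wiberg's kind, in the IAO basis and the charges are IAO charges, at B3LYP-D3(BJ)/def2-SVP. The two forming bonds carry a bond order of 0.46 for C4-C5 at the transition state and a bond order of 0.27 for C8-C1. The bonds of the chain stand at a bond order of 1.41 for C3-C6, a bond order of 1.41 for C4-C3 and a bond order of 1.48 for C6-C8. The ring bond of the other molecule has a bond order of 1.35 for C5-C1. C4-C5 has made 46% of its change in bond order, and C8-C1 has made 28% of its change in bond order. The two forming bonds have made 37% of their change in bond order on average. The blind forecast that the transition state would be central does not hold: this is an early transition state.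

How much charge has crossed between the molecules by then? Partner A has given up 0.11 e of charge at the transition state, and partner B has taken up 0.11 e of charge at the transition state.

Energies come next. Unless something else is named, an energy here is an electronic energy at ωB97M-V/def2-TZVP on geometries from B3LYP-D3(BJ)/def2-SVP in the gas phase, and a barrier is counted from the separated molecules.

Which pair of frontier orbitals lies closer? The gap from the HOMO of partner B to the LUMO of partner A at B3LYP-D3(BJ)/def2-SVP, 6.0 eV, is larger than the gap from the HOMO of partner A to the LUMO of partner B at B3LYP-D3(BJ)/def2-SVP, 3.3 eV.

What does the whole step come to? The calculation has a reaction energy in electronic energy between the separate, relaxed molecules of the two sides at ωB97M-V/def2-TZVP//B3LYP-D3(BJ)/def2-SVP in the gas phase that comes to -41.5 kcal/mol.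

What does it cost to bring the two molecules into their saddle-point shapes? The electronic distortion energy of partner B at B3LYP-D3(BJ)/def2-SVP in the gas phase, 14.4 kcal/mol, is smaller than that of partner A, 23.6 kcal/mol. The 23.6 kcal/mol of electronic energy to distort partner A, the 14.4 kcal/mol of electronic energy to distort partner B and the electronic interaction energy of -25.1 kcal/mol between them add up to the barrier of 12.9 kcal/mol in electronic energy above the separated molecules at B3LYP-D3(BJ)/def2-SVP in the gas phase.

How high is the climb, then? It comes out as a barrier of 20.2 kcal/mol in electronic energy above the separated molecules at ωB97M-V/def2-TZVP//B3LYP-D3(BJ)/def2-SVP in the gas phase. The blind forecast of 21.0 kcal/mol for the barrier in electronic energy above the separated molecules at ωB97M-V/def2-TZVP//B3LYP-D3(BJ)/def2-SVP in the gas phase was 0.8 kcal/mol too high, which counts as a hit.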